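`C[C:5]1=[C:7](c2cccc(C#N)c2)[CH2:8]S[CH2:3]1>>C[c:5]1[c:7](-c2cccc(C#N)c2)[cH:8]s[cH:3]1.[H][H]`

`C[C:5]1=[C:7](Cl)[CH2:8]S[CH2:3]1>>C[c:5]1[c:7](Cl)[cH:8]s[cH:3]1.[H][H]`

One class holds both reactions shown: taken from left to right as drawn, either one is a loss of dihydrogen from a five-membered ring (a 1,4-elimination across the ring).

Same in both: one molecule stands on the left, a five-membered ring with one sulfur atom in it, and two molecules stand on the right, the ring compound and dihydrogen. Going round the ring by label, C3 and C8 flank the sulfur, and C5 and C7 are the two carbons between them. On the right there is a new bond, H8-H3, which forms the dihydrogen. H8-C8 breaks and C3-H3 breaks, so each carbon next to the sulfur loses one hydrogen. In the Kekulé drawing of the right-hand ring, C8-C7 rises to a double bond, C5-C3 rises to a double bond and C7-C5 drops to a single bond. The one change of group is on C7, on both sides of each reaction. In the 3-cyanophenyl member, C7 carries a benzene ring with a cyano group meta to the link; in the chloro member, C7 carries a chlorine atom. C7 is itself an atom whose ring bonds change. It is next to C8, the carbon that gives up H8, and two bonds from C3, by way of C5.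

Either member's reaction energy is a difference between the separate, relaxed molecules of the two sides: right-hand side less left-hand side; reactants and products keep the structures optimised at B3LYP-D3(BJ)/def2-SVP, at whichever level their energy is computed; neither the kind of energy nor the medium changes: each number is an electronic reaction energy in the gas phase; reaction energies are ranked with their signs, the more negative being the lower, and not ranked at 1.0 kcal/mol or less apart.

For the reaction energy at B3LYP-D3(BJ)/def2-SVP the calculation returns 16.0 kcal/mol for the 3-cyanophenyl member and 18.2 kcal/mol for the chloro member, so that the 3-cyanophenyl member lies 2.2 kcal/mol lower.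

At ωB97M-V/def2-TZVP, 16.4 kcal/mol is computed as the reaction energy of the 3-cyanophenyl member, 18.2 kcal/mol as that of the chloro member: the 3-cyanophenyl member is lower in reaction energy by 1.8 kcal/mol.

The difference, the chloro member's reaction energy less the 3-cyanophenyl member's, is itself a reaction energy: that of a formal exchange, the chloro member's reaction run forwards and the 3-cyanophenyl member's run backwards.

From B3LYP-D3(BJ)/def2-SVP to ωB97M-V/def2-TZVP, +0.4 kcal/mol is the shift of the 3-cyanophenyl member's reaction energy and 0.0 kcal/mol that of the chloro member's: the difference goes from +2.2 kcal/mol to +1.8 kcal/mol, a change of 0.4 kcal/mol.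

For this class the count runs over 247 pairs, which draw on 215 reactions: the median shift of a reaction energy is 1.4 kcal/mol in size, the median change of a difference 0.1 kcal/mol; eight in ten differences change by 0.3 kcal/mol or less; for the 97 pairs that can be ranked at B3LYP-D3(BJ)/def2-SVP, the ranking at ωB97M-V/def2-TZVP is the same in 91, reversed in none and too close to call in 6; the pairs counted for the class include this pair.

If a further pair from the class is to be judged, take the difference as it stands at B3LYP-D3(BJ)/def2-SVP and use that value at ωB97M-V/def2-TZVP: eight pairs out of ten stay within 0.3 kcal/mol; the ranking is kept in 91 of 97 ranked pairs; single reaction energies are shifted at least twice as much, 1.4 kcal/mol against 0.1 kcal/mol in the median; what is measured is the change of level, not the error of either level.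

The rule, applied to this pair, misses by 0.4 kcal/mol, outside the 0.3 kcal/mol allowed; at B3LYP-D3(BJ)/def2-SVP as at ωB97M-V/def2-TZVP, the lower reaction energy belongs to the 3-cyanophenyl member.

How often such an estimate holds was counted on some computed cases of the class; for further cases it may hold less often.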